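Faced with `COC(=O)[N:3]=[N+:5]=[N-:7].COCC[C:2]#[CH:4]>>COCC[c:2]1[n:3](C(=O)OC)[n:5][n:7][cH:4]1`, the forecaster thought at once of the ester group on N3. As drawn, from left to right, this step is a 1,3-dipolar cycloaddition of an azide to an alkyne. Partner A is `COC(=O)[N:3]=[N+:5]=[N-:7]`, which bears N3, N5 and N7, and partner B is `[CH:4]#[C:2]CCOC`, which bears C2 and C4. The drawing can be read directly: N3 carries the ester group, C2 carries the chain with its ether oxygen, C4 carries a hydrogen, and N7 is the bare end of the azide. The new bonds are N3-C2 and N7-C4. The drawn product holds a ring of five atoms.

The forecaster reasoned that the ester group should pull down the frontier orbitals of partner A and make it a better electron acceptor. It judged that the chain on partner B would be a weak donor. The forecaster expected alkyne-to-azide donation across a gap still wide for so plain an alkyne. It concluded that the barrier should come out slightly under that of an azide with no ester group. The forecaster expected N7-C4 to be the shorter bond at the transition state. It expected N3-C2 to stay longer because of the ester group on N3 and the chain on C2. The forecaster concluded that a strongly energy-releasing ring closure should place the saddle point early.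

What has to be known now? Is there a stopping point on the way from the two partners to the ring? The path runs in one stage.

Before any height can mean anything, the convention has to be fixed: energies are given in electronic energy at ωB97X-D/def2-TZVP//B3LYP-D3(BJ)/def2-SVP in the gas phase and a barrier is counted from the complex of the two partners, unless something else is named. Which pairing of frontier orbitals lies closer? The gap from the HOMO of partner A to the LUMO of partner B at B3LYP-D3(BJ)/def2-SVP, 9.2 eV, is larger than the gap from the HOMO of partner B to the LUMO of partner A at B3LYP-D3(BJ)/def2-SVP, 5.5 eV.

A barrier has parts, and each part can be asked about. What does it cost to bend each molecule into its saddle-point shape? The electronic distortion energy of partner A at B3LYP-D3(BJ)/def2-SVP in the gas phase, 22.3 kcal/mol, is larger than that of partner B, 8.5 kcal/mol. And what comes back once the bent molecules meet? The 22.3 kcal/mol of electronic energy to distort partner A, the 8.5 kcal/mol of electronic energy to distort partner B and the electronic interaction energy of -18.7 kcal/mol between them add up to the barrier of 12.1 kcal/mol in electronic energy above the separated molecules at B3LYP-D3(BJ)/def2-SVP in the gas phase.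

And the height of the barrier itself? The calculation gives a barrier of 25.0 kcal/mol above the complex of the two partners, in electronic energy at ωB97X-D/def2-TZVP//B3LYP-D3(BJ)/def2-SVP in the gas phase. The blind forecast of 24.5 kcal/mol for the barrier in electronic energy above the complex of the two partners at ωB97X-D/def2-TZVP//B3LYP-D3(BJ)/def2-SVP in the gas phase turned out 0.5 kcal/mol too low, which counts as a hit.

And what lies between the two ends of the path? Here the computed figure is a -61.4 kcal/mol reaction energy between the minima at the two ends of the path, in electronic energy at ωB97X-D/def2-TZVP//B3LYP-D3(BJ)/def2-SVP in the gas phase.

Next comes the saddle point itself, which has a single imaginary frequency of 377i cm-1. Its geometry has an N3-C2 distance of 2.29 Å at the transition state. The forecast of 2.32 Å for N3-C2 turned out 0.03 Å too long, which counts as a hit. The bond at the other end of the azide has an N7-C4 distance of 2.10 Å. The forecast of 2.18 Å for N7-C4 turned out 0.08 Å too long, which counts as a hit.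

Where do these two bonds end up? The optimised product has an N3-C2 distance of 1.38 Å at the product end of the path and an N7-C4 distance of 1.37 Å.

How much bonding exists at the saddle point? A convention comes in here: charges are IAO charges and bond orders are Wiberg bond orders in the IAO basis, at B3LYP-D3(BJ)/def2-SVP. The forming bonds carry a bond order of 0.22 for N3-C2 at the transition state and a bond order of 0.34 for N7-C4. Inside the partners the structure has a bond order of 2.16 for N5-N7 and a bond order of 2.51 for C2-C4.

Has charge moved between the molecules by this point? Partner B has given up 0.11 e of charge at the transition state, and partner A has taken up 0.11 e of charge at the transition state.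

How much of the road from bond order to bond order has been covered? N3-C2 has covered 19% of the way to its product bond order at the transition state, and N7-C4 has covered 26% of the way to its product bond order. The two forming bonds have made 23% of their change in bond order on average. The blind forecast that the transition state would be early holds: the saddle point is early.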